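The drawing holds three reactants and three products: `C[C@H]([C@H]1C(=O)N2C(C(=O)[O-])=C(/C=C/c3cccc[n+]3C)[C@H](C)[C@H]12)[OH:7].CC(C)[C:6](=O)[n+:9]1ccc(N2CCCC2)cc1.CC(C)C(=O)[O-:8]>>CC(C)[C:6](=O)[O:7][C@H](C)[C@H]1C(=O)N2C(C(=O)[O-])=C(/C=C/c3cccc[n+]3C)[C@H](C)[C@H]12.CC(C)C(=O)[OH:8].c1c[n:9]ccc1N1CCCC1`. The substrate carries a secondary alcohol on its side chain, with H7 bonded to O7. In the isobutyryl pyrrolidinopyridinium, the acyl carbon C6 is bonded to the ring nitrogen N9, which bears the positive charge. The isobutyrate bears its negative charge on O8. On the product side, O7 is bonded to C6, the former H7 is bonded to O8, and N9 is a neutral ring nitrogen. O7-C6 and H7-O8 form, while C6-N9 and O7-H7 break.

As drawn, the step is an acyl transfer from an acyl pyridinium ion to an alcohol, with a carboxylate taking the proton.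

What should a reader of these structures alone expect? The forecaster had the drawings, the bonds that change, the method and what was asked, and no number. The forecaster pictured O7 attacking C6 with O8 taking H7. It reasoned that the pyrrolidino group would stabilise the acyl cation, so that N9 would not leave spontaneously. The forecaster expected a tight ion pair among the reactants, and it thought that this attraction would have to be reorganised to bring O7 onto C6. The carboxylate should be a strong base in the gas phase, and charge neutralisation should give a strong driving force. The forecaster judged the barrier from this balance.

What should the transition state look like? The forecaster reasoned that attack on C6 would need alkoxide character at O7. The proton should therefore be shifted substantially toward O8, which would leave O7-H7 clearly stretched. The forecaster expected N9 to depart late, and it thought that C6-N9 would be elongated but uncleaved. It reasoned that a pyramidalising carbon at C6 would weaken this bond.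

How high is the climb? Energies and geometries were produced by a neural network potential, OrbMol v2. The potential approximates ωB97M-V with def2-TZVPD. A small network taught on related steps at the potential's target DFT level corrected each electronic energy. The scale is gas-phase electronic energy, from the path's first minimum; at the reactant end the molecules form one complex. For the step as a whole, the calculation gives a -6.5 kcal/mol reaction energy between the minima at either end, where the products lie together as one complex. The climb to the transition state comes out as a barrier of 7.3 kcal/mol. The blind forecast of 13.0 kcal/mol for the barrier lay 5.7 kcal/mol too high. The barrier counts from a single arrangement and conformer of the partners, and a lower one may exist.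

How far have the changing bonds come at the transition state? Bond orders are Wiberg values, by GFN2-xTB. The bonds that form appear as O7-C6 with a bond order of 0.32 in the transition state and H7-O8 with a bond order of 0.46. The bonds that break appear as C6-N9 with a bond order of 0.84 and O7-H7 with a bond order of 0.36.

What are the lengths of the new bonds? The new bond to the acyl carbon shows O7-C6 at 1.93 Å at the transition state and O7-C6 at 1.37 Å at the end of the path. The new bond to the proton shows H7-O8 at 1.18 Å at the saddle point and H7-O8 at 0.99 Å at the path's product end.

The leaving nitrogen is the next question. Its bond to the acyl carbon appears in the optimised structures as C6-N9 at 1.47 Å at the start of the path and C6-N9 at 1.52 Å in the transition structure. The forecast of 1.70 Å for C6-N9 came out 0.18 Å too long.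

The alcohol bond is the remaining question. Here the computation gives O7-H7 at 1.00 Å at the path's reactant end and O7-H7 at 1.24 Å in the transition state. The forecast of 1.25 Å for O7-H7 came out 0.01 Å too long. Zero-point energy is not part of the electronic energies, while a hydrogen moves in this step. The path ends with the pyridine off the carbon, and a shallow adduct in between cannot be ruled out at the reference level.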